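`CC[C:2](=[O:8])[C:7](COC)([O-:4])[CH2:3]OC`

The bonds that have to change are C3-C2, which forms, and C7-C3, which breaks: `CC[C:2](=[O:8])[C:7](COC)([O-:4])[CH2:3]OC>>CC[C@@:2]([O-:8])([C:7](COC)=[O:4])[CH2:3]OC`. In the same drawing, C2-O8 drops to a single bond and O4-C7 rises to a double bond. The formal negative charge stands on O4 at the left and on O8 at the right. C3 is the methylene end of a methoxymethyl group, and it leaves C7 for C2. The step drawn here, read from left to right, is an alpha-ketol rearrangement of an alkoxide, a carbon group passing from the carbinol carbon to the carbonyl carbon.

A sceptic now has to ask what "the barrier" of this step refers to. Which kind of energy is meant, and which minimum serves as the zero? Does the number move once vibrations enter, and how far? Before any number is taken on trust, the terms have to be named: energies are given in electronic energy at ωB97M-V/def2-TZVP//B3LYP-D3(BJ)/ma-def2-SVP (with p functions on hydrogen) in a conductor-like polarizable continuum model of water and a barrier is counted from the reactant at its lowest located minimum, unless something else is named; the geometries were optimised in that medium too.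

On those terms, the calculation has a barrier that comes to 26.3 kcal/mol above the reactant at its lowest located minimum, in electronic energy at ωB97M-V/def2-TZVP//B3LYP-D3(BJ)/ma-def2-SVP (with p functions on hydrogen) in a conductor-like polarizable continuum model of water. That figure holds no vibrations yet, so what do they do to it? With the zero-point term, the step shows a barrier that comes to 25.3 kcal/mol above the reactant at its lowest located minimum, in electronic energy with zero-point energy at ωB97M-V/def2-TZVP//B3LYP-D3(BJ)/ma-def2-SVP (with p functions on hydrogen) in a conductor-like polarizable continuum model of water. Going from electronic energy to electronic energy with zero-point energy at B3LYP-D3(BJ)/ma-def2-SVP (with p functions on hydrogen) in a conductor-like polarizable continuum model of water moves the barrier, counted from the reactant at its lowest located minimum, by 1.0 kcal/mol: the two values count as about the same.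

Enthalpy has to be asked about next. The enthalpy of activation is the difference in enthalpy between the transition state and the reactant from which the count starts. For this step, the computed result is a barrier that comes to 25.1 kcal/mol above the reactant at its lowest located minimum, in enthalpy at ωB97M-V/def2-TZVP//B3LYP-D3(BJ)/ma-def2-SVP (with p functions on hydrogen) in a conductor-like polarizable continuum model of water. Going from electronic energy to enthalpy at B3LYP-D3(BJ)/ma-def2-SVP (with p functions on hydrogen) in a conductor-like polarizable continuum model of water lowers the barrier, counted from the reactant at its lowest located minimum, by 1.2 kcal/mol.

And the free energy? Its harmonic form yields a barrier that comes to 26.2 kcal/mol above the reactant at its lowest located minimum, in free energy (harmonic, 1 atm) at ωB97M-V/def2-TZVP//B3LYP-D3(BJ)/ma-def2-SVP (with p functions on hydrogen) in a conductor-like polarizable continuum model of water. How much hangs on the low modes? Here the step has a barrier that comes to 25.6 kcal/mol above the reactant at its lowest located minimum, in free energy (low modes after Grimme, 1 atm) at ωB97M-V/def2-TZVP//B3LYP-D3(BJ)/ma-def2-SVP (with p functions on hydrogen) in a conductor-like polarizable continuum model of water. Does the standard state touch the figure? One answer is a barrier that comes to 26.2 kcal/mol above the reactant at its lowest located minimum, in free energy (harmonic, 1 M) at ωB97M-V/def2-TZVP//B3LYP-D3(BJ)/ma-def2-SVP (with p functions on hydrogen) in a conductor-like polarizable continuum model of water. Beside it stands a barrier that comes to 25.6 kcal/mol above the reactant at its lowest located minimum, in free energy (low modes after Grimme, 1 M) at ωB97M-V/def2-TZVP//B3LYP-D3(BJ)/ma-def2-SVP (with p functions on hydrogen) in a conductor-like polarizable continuum model of water.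

One question remains: from where is the count made? Every figure so far starts from the reactant at its lowest located minimum. The path itself has a minimum of its own at its reactant end. Taken from there, the same saddle point gives a barrier that comes to 20.7 kcal/mol above the minimum at the reactant end of the path, in electronic energy at ωB97M-V/def2-TZVP//B3LYP-D3(BJ)/ma-def2-SVP (with p functions on hydrogen) in a conductor-like polarizable continuum model of water.

Where does the step lead? The path closes with a -1.7 kcal/mol reaction energy between the minima at the two ends of the path, in electronic energy at B3LYP-D3(BJ)/ma-def2-SVP (with p functions on hydrogen) in a conductor-like polarizable continuum model of water. The step has a -1.8 kcal/mol reaction energy between the minima at the two ends of the path, in electronic energy at ωB97M-V/def2-TZVP//B3LYP-D3(BJ)/ma-def2-SVP (with p functions on hydrogen) in a conductor-like polarizable continuum model of water.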